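In `COC(=O)CC[C@H:2]([CH3:8])[O:9][C:3](SC)=[S:4]>>COC(=O)CC[CH:2]=[CH2:8].CS[C:3](=[O:9])[SH:4]`, C2 carries one hydrogen, the methyl carbon C8, the oxygen O9 and a chain of two methylene groups that ends in a methyl ester group. As drawn, from left to right, this step is a Chugaev elimination. On the left stands a single molecule, `COC(=O)CC[C@H:2]([CH3:8])[O:9][C:3](=[S:4])SC`, a dithiocarbonate ester in which O9 joins C2 to C3. C3 bears the doubly bonded sulfur S4 and a methylthio group, and C8 bears three hydrogens, one of them H8. On the right stand two molecules. One, `[CH2:8]=[CH:2]CCC(=O)OC`, is a methyl ester whose chain ends in an alkene, with C2 as its inner carbon and C8 as a methylene end. The other, `CS[C:3](=[O:9])[SH:4]`, has C3 as a carbonyl carbon bearing O9, a methylthio group and the thiol sulfur S4, which carries the former H8. The H8-S4 bond is new on the product side. The H8-C8 and C2-O9 bonds break, and H8 passes from C8 to S4. C8-C2 rises to a double bond, O9-C3 rises to a double bond, and C3-S4 drops to a single bond. The two levels differ in how the energy is computed, not in the structures: the geometries are those of B3LYP-D3(BJ)/def2-SVP; by reaction energy is meant the difference between the separate, relaxed molecules of the two sides; the energies are electronic, in the gas phase. From B3LYP/def2-SVP to B3LYP-D3(BJ)/def2-SVP this step's reaction energy goes from 9.1 kcal/mol to 19.3 kcal/mol: the reaction energy shifts by +10.2 kcal/mol. In this class, with 224 steps counted, the median shift is +7.8 kcal/mol and eight of ten fall between +5.5 kcal/mol and +10.0 kcal/mol; this step, not one of those counted, lies over that span. For a further step of this class, the class's rule gives that step's reaction energy at B3LYP-D3(BJ)/def2-SVP as the one at B3LYP/def2-SVP plus 7.8 kcal/mol, give or take 2.3 kcal/mol (how far that span reaches from its median); the margin is on the shift between the two levels alone, not on how accurate either level is. For this step the rule yields 9.1 kcal/mol plus 7.8 kcal/mol, that is 16.9 kcal/mol; at B3LYP-D3(BJ)/def2-SVP the calculation gives 19.3 kcal/mol; the difference, 2.4 kcal/mol, is outside the margin; if the 7.8 kcal/mol is left out, the gap comes to 10.2 kcal/mol.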